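On seeing `CC[O:5][C:4](=O)O.[O:9]=[NH:6]>>CC[O:5][NH:6][O:9][C:4](=O)O`, the forecaster thought of a four-centre insertion. Partner A is `[NH:6]=[O:9]`, which bears N6 and O9, and partner B is `CC[O:5][C:4](=O)O`, which bears C4 and O5. The drawing settles the bookkeeping: O5, which carries the ethyl group, leaves C4 and joins N6, O9 joins C4, and N6-O9 drops to a single bond. The reacting atoms O5, C4, O9 and N6 make a ring of four atoms at the transition state.

The forecaster pictured all of this as one event through that ring. It reasoned that the carbonyl and hydroxyl groups would make C4 open to attack by O9, but that O9 would be a feeble nucleophile. O5 should be a reluctant attacker at N6 too, since its lone pairs would be partly tied up with the carbonyl. The forecaster expected the loss of C4-O5 to be costly. It expected poor orbital overlap in a four-membered arrangement as well. The forecaster judged that the product would offer little driving force. It reasoned from these costs to a figure for the barrier. The forecaster expected both new bonds to form while C4-O5 stretches, and it concluded that the transition state would be central. It guessed a length for each new bond. C4-O9 should come out somewhat long because O9 would trail, and N6-O5 should be a little shorter because nitrogen would be the better electrophile.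

Now to the optimised saddle point, one bond at a time. The optimised structure has an N6-O5 distance of 1.77 Å at the transition state. The forecast of 1.80 Å for N6-O5 came out 0.03 Å too long, which counts as a hit. For scale, the finished link has an N6-O5 distance of 1.37 Å at the product end of the path. At the carbon corner of the ring, the calculation shows a C4-O9 distance of 1.74 Å at the transition state. The forecast of 1.85 Å for C4-O9 came out 0.11 Å too long, which counts as a hit. The finished link there has a C4-O9 distance of 1.35 Å at the product end of the path. The bond being given up has a C4-O5 distance of 1.33 Å at the reactant end of the path and then a C4-O5 distance of 1.72 Å at the transition state. C4-O9 at the transition state, 1.74 Å, and C4-O5, 1.72 Å, are about the same.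

A second scale helps here: charges are IAO charges and bond orders are Wiberg bond orders in the IAO basis, at B3LYP-D3(BJ)/def2-SVP. Those figures give the ring a bond order of 0.59 for N6-O5 at the transition state, a bond order of 0.46 for C4-O9 and a bond order of 0.51 for C4-O5. The ring also shows a bond order of 1.32 for N6-O9. N6-O5 has covered 56% of the way to its product bond order, C4-O9 has covered 44% of the way to its product bond order, and C4-O5 has covered 53% of the way to its product bond order. At the transition state, N6-O5 and C4-O5 are about equally far along, and along the path N6-O5 and C4-O5 change together. On average the three forming and breaking bonds stand at 51% of their change in bond order at the transition state, with a synchronicity of 0.93 at the transition state. On the look of the saddle point, the blind forecast that the transition state would be central holds: the transition state is central. The path has a single stage.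

That leaves the price of the step, and energies are given in electronic energy at ωB97M-V/def2-TZVP//B3LYP-D3(BJ)/def2-SVP in the gas phase, unless something else is named, and a barrier is counted from the complex of the two partners. The bill opens with the bending of each partner out of its resting shape. The electronic distortion energy of partner A at B3LYP-D3(BJ)/def2-SVP in the gas phase, 8.3 kcal/mol, is smaller than that of partner B, 48.5 kcal/mol. Alongside it comes an electronic interaction energy of 1.5 kcal/mol between the two distorted partners at the transition state at B3LYP-D3(BJ)/def2-SVP in the gas phase. On the orbital side, the gap from the HOMO of partner B to the LUMO of partner A at B3LYP-D3(BJ)/def2-SVP, 5.1 eV, is smaller than the gap from the HOMO of partner A to the LUMO of partner B at B3LYP-D3(BJ)/def2-SVP, 7.6 eV. For the whole step, the calculation gives a reaction energy of 10.7 kcal/mol in electronic energy between the minima at the two ends of the path at ωB97M-V/def2-TZVP//B3LYP-D3(BJ)/def2-SVP in the gas phase. Last comes the height of the climb. With the saddle point and the minima on both sides kept as optimised at B3LYP-D3(BJ)/def2-SVP, the barrier in electronic energy above the complex of the two partners in the gas phase comes to 65.5 kcal/mol at B3LYP-D3(BJ)/def2-SVP, 70.8 kcal/mol at M06-2X/def2-TZVP and 67.9 kcal/mol at ωB97M-V/def2-TZVP. The blind forecast of 55.0 kcal/mol for the barrier in electronic energy above the complex of the two partners at ωB97M-V/def2-TZVP//B3LYP-D3(BJ)/def2-SVP in the gas phase came out 12.9 kcal/mol too low.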